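Can you walk me along this reaction, from the two starting molecules to the ring?

Gladly, and we will take it slowly. Let us begin at the reactant end of the path, with the two molecules as drawn: `CC(=O)[C:1]#[N+:8][N-:2]C.C[C:3](C1CC1)=[CH2:6]>>CC(=O)[C:1]1=[N:8][N:2](C)[CH2:6][C@:3]1(C)C1CC1`. The step drawn here, read from left to right, is a 1,3-dipolar cycloaddition of a nitrile imine to an alkene.

Read the molecule on the left atom by atom. C1 carries an acetyl group and is joined to N8 by a triple bond. N8 bears a formal positive charge and is joined to N2. N2 bears a formal negative charge and a methyl group. In the molecule on the right, C3 carries a methyl group and a cyclopropyl ring, and a double bond joins it to the methylene end, C6.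

Now read the right-hand side of the arrow. Two bonds form: C1-C3 and N2-C6. They close a ring of five atoms: C1, N8, N2, C6 and C3. C3-C6 drops to a single bond. C1-N8 is drawn triple on the left and double on the right. C1 keeps its acetyl group and N2 keeps its methyl group. C3 ends up carrying four different neighbours: the methyl group, the cyclopropyl ring, C1 and C6.

To follow the path, we need to fix what its numbers mean. What follows is electronic energy at B3LYP-D3(BJ)/def2-SVP in the gas phase, with each barrier counted from the complex of the two partners, wherever nothing else is named. Bond orders are Wiberg bond orders in the IAO basis and charges are IAO charges.

Watch two pairs of atoms, C1 with C3 and N2 with C6. The point at 3% of the stretch of the path in which the bonds change has an electronic energy at B3LYP-D3(BJ)/def2-SVP in the gas phase of 7.5 kcal/mol above the complex of the two partners, with 2.66 Å for C1-C3 (bond order 0.06), 2.68 Å for N2-C6 (0.05).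

Where does the transition state lie? 31% of the stretch of the path in which the bonds change lies before the transition state. At the transition state the two forming bonds stand, on average, at 22% of their change in bond order; under 40% counts as early and over 60% as late, so it is early; the per cent of the stretch measures something else, the place on the way.

How high does it stand? The calculation puts the climb at a 10.9 kcal/mol barrier at B3LYP-D3(BJ)/def2-SVP in the gas phase, in electronic energy, above the complex of the two partners, beside a 14.0 kcal/mol barrier at ωB97M-V/def2-TZVP//B3LYP-D3(BJ)/def2-SVP in the gas phase, in electronic energy, above the complex of the two partners. The path runs in one stage.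

What do the same four atoms show on the other side of the transition state? The point at 75% of the stretch of the path in which the bonds change has an electronic energy at B3LYP-D3(BJ)/def2-SVP in the gas phase of 14.8 kcal/mol below the complex of the two partners, with 1.75 Å for C1-C3 (bond order 0.82), 2.00 Å for N2-C6 (0.71). At 75% of that stretch the path is not yet at its end: the energy there lies 45.5 kcal/mol above the minimum at the product end of the path. The calculation gives a -60.3 kcal/mol reaction energy at B3LYP-D3(BJ)/def2-SVP in the gas phase, in electronic energy, between the minima at the two ends of the path.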